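Student: In this allyl vinyl ether, how does the allyl group get from oxygen to carbon, and how high is the climb?

Start with what the drawing shows. The reactant is `Br/[CH:4]=[CH:5]/[O:8][CH2:2][CH:6]=[CH2:9]`. O8 is the ether oxygen. On one side it carries the methylene carbon C2, which is joined to C6, and C6 is double-bonded to the terminal methylene C9. On the other side O8 is bonded to C5, and C5 is double-bonded to C4, the carbon that bears the bromine. The product is `Br[C@@H:4]([CH2:9][CH:6]=[CH2:2])[CH:5]=[O:8]`. In it C4 still holds the bromine and has become a stereocentre, and C5 with O8 is now an aldehyde group. Reading one drawing against the other, C4-C9 forms and O8-C2 breaks. C5-O8 rises to a double bond and so does C2-C6. C4-C5 drops to a single bond, as does C6-C9. The reacting atoms C4, C5, O8, C2, C6 and C9 make up a ring of six atoms at the transition state, and its shape is a chair.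

What would one say from the structures alone? A forecaster reasoned that both main bond changes would pass through a single transition state with no intermediate. It thought the ether bond should be loosened with help from the lone pairs of the oxygen moving toward the developing carbonyl group, and it expected the new carbon-carbon bond to be still long at the saddle point. The forecaster concluded that the breaking would come before the forming. It expected both bonds to be partly present at the top, so that the transition state would sit in the middle of the path. For the height, the forecaster argued that the bromine should pull density from the attacking carbon but could also stabilise the character developing there, and it guessed a barrier a little under that of the unsubstituted ether.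

Now walk along the computed path. Two conventions come in here: energies are given in electronic energy at B3LYP-D3(BJ)/def2-SVP in the gas phase, unless something else is named, and a barrier is counted from the minimum at the reactant end of the path; and the charges are IAO charges and the bond orders are of Wiberg's kind, in the IAO basis.

Look at the two ends of the six-atom chain and at the ether bond near the start: at 2% of the stretch of the path in which the bonds change the electronic energy at B3LYP-D3(BJ)/def2-SVP in the gas phase is 11.2 kcal/mol above the minimum at the reactant end of the path, with C4-C9 at 2.68 Å (bond order 0.04), O8-C2 at 1.48 Å (0.87).

Next, keep your eye on the same two bonds in the middle of the stretch: at 50% of that stretch the energy is 22.6 kcal/mol, with C4-C9 at 2.25 Å (bond order 0.43), O8-C2 at 2.04 Å (0.29).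

Where is the top between these points? In the calculation, the transition state lies at 40% of the stretch of the path in which the bonds change. The blind forecast that the transition state would be central holds: judged by how far the bond changes have come, the transition state is central.

As to the number of stages, the forecast that the path would run in one stage holds: the path has a single stage.

How do the two bonds stand relative to each other at the saddle point? There O8-C2 is further along than C4-C9 at the transition state. Over the whole path, O8-C2 reaches half of its change at 37% of the stretch of the path in which the bonds change, and C4-C9 reaches half of its change at 56% of that stretch. Turning to the sequence: the blind forecast that O8-C2 would change before C4-C9 along the path has the numbers leaning in its favour: they put O8-C2 ahead, though not by enough on every measure for a firm call.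

That leaves the height. The path's own top corresponds to a 23.9 kcal/mol barrier in electronic energy above the minimum at the reactant end of the path at B3LYP-D3(BJ)/def2-SVP in the gas phase. On the same geometries, the second method yields a 29.2 kcal/mol barrier in electronic energy above the minimum at the reactant end of the path at ωB97M-V/def2-TZVP//B3LYP-D3(BJ)/def2-SVP in the gas phase. For the climb itself, the blind forecast of 27.0 kcal/mol for the barrier in electronic energy above the minimum at the reactant end of the path at B3LYP-D3(BJ)/def2-SVP in the gas phase was 3.1 kcal/mol too high.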